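In `N#Cc1ccc([S@:9](=O)[O:7][CH2:6][CH:4]=[CH2:2])cc1>>N#Cc1ccc([S@@:9](=O)([CH2:2][CH:4]=[CH2:6])=[O:7])cc1`, which bonds change, and what stands on each side of the arrow?

Start with the two bonds that decide the matter: the new bond C2-S9 forms, and C6-O7 breaks. As drawn, from left to right, this step is a [2,3] rearrangement of an allyl sulfinate to an allyl sulfone.

On the left stands the sulfinate. Its sulfur, S9, has three neighbours: a doubly bonded oxygen, the singly bonded O7, and a carbon of a benzene ring that carries a cyano group at the opposite ring position. O7 bears the allyl chain. In that chain the methylene carbon C6 is joined to C4, which bears one hydrogen, and C4 is doubly bonded to the terminal methylene carbon C2.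

On the right stands the sulfone, and S9 now has four neighbours: the ring carbon, two doubly bonded oxygens, one of which is O7, and C2. The allyl chain hangs from sulfur through C2. C2-C4 drops to a single bond, and C4-C6 rises to a double bond. C6 is the terminal methylene carbon of the product. O7-S9 rises to a double bond in the same step.

A reaction energy is the difference between the reactant and the product, each at its lowest located minimum; the geometries come from B3LYP-D3(BJ)/def2-SVP and stay the same at both levels; all energies are electronic energies in the gas phase. This step's reaction energy reads 3.9 kcal/mol at B3LYP-D3(BJ)/def2-SVP and -10.6 kcal/mol at B3LYP-D3(BJ)/def2-TZVP, a shift of -14.5 kcal/mol; so the reaction energy changes sign with the level. In this class, with 97 steps counted, the median shift is -14.5 kcal/mol, with eight of ten between -15.4 kcal/mol and -13.2 kcal/mol; this step is among those counted and lies inside that span. On a further step of the class, the estimate of the reaction energy at B3LYP-D3(BJ)/def2-TZVP is the value at B3LYP-D3(BJ)/def2-SVP less 14.5 kcal/mol, with a margin of 1.3 kcal/mol, that span's farthest reach from its median; such a margin covers the move from one level to the other and says nothing of the error left at the second. Worked on this step, 3.9 kcal/mol less 14.5 kcal/mol makes -10.6 kcal/mol: the value at B3LYP-D3(BJ)/def2-TZVP, to the tenth.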